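`COC(=O)[c:2]1[n:10][n:9][cH:7][n:1][n:6]1.CS[C:4]#[CH:11]`

Read the drawing before trusting anything else. The ester group sits on C2 of the ring, while C7, across the ring, carries a hydrogen. On the alkyne, the methylthio group sits on C4 and a hydrogen sits on C11. The reaction as drawn is `COC(=O)[c:2]1[n:10][n:9][cH:7][n:1][n:6]1.CS[C:4]#[CH:11]>>COC(=O)[C@:2]12[N:10]=[N:9][C@H:7]([N:1]=[N:6]1)[C:4](SC)=[CH:11]2`. The step drawn here, read from left to right, is a Diels-Alder reaction of an azine with an alkyne. The ring has six atoms, four of them nitrogen. Two new carbon-carbon bonds form, C2-C11 and C7-C4, and C2 and C7 are then joined by three bridges of two atoms each. The triple bond C11-C4 is drawn double in the product, and N10-N9 and N6-N1 are drawn double there as well.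

What should these groups do? The forecaster reasoned that the four ring nitrogens and the ester group would make the ring accept electron density from the alkyne. A sulfur lone pair should push density onto C11, and the forecaster mistook C2 for the matching electrophilic end, which with the ester on C2 is the far carbon, C7. On that premise, C2-C11 should run ahead of C7-C4 on a single concerted path with no intermediate. Charge transfer into the ring should ease the barrier, while the bending of both alkyne substituents should add to it. The transition state should sit near the middle of the path, with both forming bonds still long.

For the numbers that now come, the setting, unless another is named: electronic energy, B3LYP-D3(BJ)/def2-SVP, the gas phase, with a barrier measured from the complex of the two partners. Also, the charges are IAO charges and the bond orders are of Wiberg's kind, in the IAO basis.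

How far apart do C2 and C11 stand, and C7 and C4? 3% of the way along the stretch of the path in which the bonds change, the electronic energy at B3LYP-D3(BJ)/def2-SVP in the gas phase lies 10.5 kcal/mol above the complex of the two partners; C2-C11 measures 2.56 Å (bond order 0.06), C7-C4 measures 2.69 Å (0.05).

Where does the saddle point lie? The transition state is reached at 43% of the stretch of the path in which the bonds change. The blind forecast that the transition state would be central does not hold: judged by how far the bond changes have come at the transition state, 30% on average (under 40% early, over 60% late), the transition state is early; the per cent of the stretch says where it lies on the way, which is another measure.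

How high is that saddle point? The calculation gives a 19.7 kcal/mol barrier in electronic energy above the complex of the two partners at ωB97M-V/def2-TZVP//B3LYP-D3(BJ)/def2-SVP in the gas phase. Beside it stands an 18.4 kcal/mol barrier in electronic energy above the complex of the two partners at B3LYP-D3(BJ)/def2-SVP in the gas phase. The blind forecast of 18.0 kcal/mol for the barrier in electronic energy above the complex of the two partners at B3LYP-D3(BJ)/def2-SVP in the gas phase lies 0.4 kcal/mol under the calculated value and counts as a hit.

Is there one saddle on the way, or more? The blind forecast that the path would run in one stage holds: the path runs in one stage.

Which moves first, C2-C11 or C7-C4? The forecast that C2-C11 would change before C7-C4 along the path does not hold: along the path C2-C11 and C7-C4 change together. C2-C11 is half changed at 57% of the stretch of the path in which the bonds change, and C7-C4 is half changed at 59% of that stretch.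

And what do C2-C11 and C7-C4 measure near the close of the stretch? 97% of the way along the stretch of the path in which the bonds change, the electronic energy at B3LYP-D3(BJ)/def2-SVP in the gas phase lies 26.3 kcal/mol below the complex of the two partners; C2-C11 measures 1.58 Å (bond order 0.96), C7-C4 measures 1.58 Å (0.95). From the point at 97% of that stretch the energy has 11.5 kcal/mol yet to fall to the minimum at the product end of the path. The whole step carries a -37.8 kcal/mol reaction energy in electronic energy between the minima at the two ends of the path at B3LYP-D3(BJ)/def2-SVP in the gas phase.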